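`CC[N:8]=[N+:9]=[N-:4].C/[CH:3]=[CH:1]/OC(F)(F)F`

Let us begin with what has to happen to the bonds. Two bonds have to be made, N8-C3 and N4-C1, and no bond is drawn as breaking outright. C3-C1 drops to a single bond and N8-N9 drops to a single bond, while N9-N4 is drawn double on both sides. Here is the reaction; check each of those bonds against it for yourself: `CC[N:8]=[N+:9]=[N-:4].C/[CH:3]=[CH:1]/OC(F)(F)F>>CC[N:8]1[N:9]=[N:4][C@H:1](OC(F)(F)F)[C@H:3]1C`.

The step drawn here, read from left to right, is a 1,3-dipolar cycloaddition of an azide to an alkene.

Now read the two partners. In `CC[N:8]=[N+:9]=[N-:4]` you have a chain of three nitrogens: N8 carries the ethyl group, N9 stands in the middle with the formal positive charge, and N4 is the end atom with the formal negative charge. In `C/[CH:3]=[CH:1]/OC(F)(F)F` the carbons C3 and C1 are joined by the double bond; C3 carries a methyl group, and C1 carries an oxygen that bears a trifluoromethyl group. Follow the labels: N8 joins C3, and N4 joins C1. Count round `CC[N:8]1[N:9]=[N:4][C@H:1](OC(F)(F)F)[C@H:3]1C` and you meet N8, N9, N4, C1 and C3, a ring of five atoms.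

You need two conventions for the walk along the path. Energies are given in electronic energy at B3LYP-D3(BJ)/def2-SVP in the gas phase and a barrier is counted from the complex of the two partners, unless something else is named. Also, by bond order is meant the Wiberg bond order in the IAO basis, by charge the IAO charge.

Keep your eye on N8-C3 and N4-C1. Where does the transition state lie? The transition state is reached at 43% of the stretch of the path in which the bonds change. Look there at the pair N8 and C3 and at the pair N4 and C1. Once 43% of the stretch of the path in which the bonds change lies behind, the electronic energy at B3LYP-D3(BJ)/def2-SVP in the gas phase has come to 20.9 kcal/mol above the complex of the two partners; N8-C3 measures 2.13 Å (bond order 0.33), N4-C1 measures 2.15 Å (0.35). The climb to this point comes out as a barrier of 20.9 kcal/mol at B3LYP-D3(BJ)/def2-SVP in the gas phase, in electronic energy, above the complex of the two partners. Beside it stands a barrier of 26.1 kcal/mol at ωB97M-V/def2-TZVP//B3LYP-D3(BJ)/def2-SVP in the gas phase, in electronic energy, above the complex of the two partners.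

How far have the bonds changed by now? Judged by how far the bond changes have come at the transition state, 35% on average (under 40% early, over 60% late), the transition state is early; the per cent of the stretch says where it lies on the way, which is another measure. Which of the two new bonds has come further there, N4-C1 or N8-C3? N4-C1 and N8-C3 are about equally far along at the transition state. And over the path as a whole, do they change together or one after the other? Along the path N4-C1 and N8-C3 change together. Where does each of them reach half of its change? N8-C3 reaches half of its change at 54% of the stretch of the path in which the bonds change, and N4-C1 reaches half of its change at 54% of that stretch. The path has a single stage.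

Now turn to N8-C3 and N4-C1 at the close of the stretch. Once 100% of the stretch of the path in which the bonds change lies behind, the electronic energy at B3LYP-D3(BJ)/def2-SVP in the gas phase has come to 15.9 kcal/mol below the complex of the two partners; N8-C3 measures 1.57 Å (bond order 0.91), N4-C1 measures 1.55 Å (0.95). Mind you, the path goes on beyond the point at 100% of that stretch: the energy there is still 7.2 kcal/mol above the minimum at the product end of the path. The step comes with a -23.1 kcal/mol reaction energy at B3LYP-D3(BJ)/def2-SVP in the gas phase, in electronic energy, between the minima at the two ends of the path.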